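The forecaster had the drawn structures of this step, the bonds that change, the level and the medium; it had no length, no charge and no energy from the calculation. The reaction as drawn is `COC(=O)[C:2]1=[C:5](F)[N:1](C)[C:3](=[O:10])[C:6]1=[O:7]>>COC(=O)[C:2](/[C:5](F)=[N:1]/C)=[C:6]=[O:7].[C-:3]#[O+:10]`. The step drawn here, read from left to right, is a loss of carbon monoxide from a pyrrole-2,3-dione to an imidoylketene.

The reactant is a five-membered ring that carries an ester group, a fluorine, a methyl group on nitrogen and two adjacent ring carbonyl groups. In the labels, N1 bears the methyl group, C5 bears the fluorine and C2 bears the ester group, while O10 sits on C3 and O7 sits on C6. C3 is bonded to N1 and to C6, so these two ring bonds break when C3 leaves with O10 as carbon monoxide. C3-O10 rises to a triple bond, and the open chain that stays behind shows the rest of the change: N1-C5 rises to a double bond, C2-C5 drops to a single bond and C6-C2 rises to a double bond.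

The forecaster reasoned that C3-C6 joined two carbonyl carbons and was already weak. It argued that this bond would gain nothing from conjugation. C3-C6 should therefore stretch further than N1-C3 at the saddle point. The forecaster judged N1-C3 to be a stiffer bond because the nitrogen lone pair would donate into the carbonyl. It expected N1-C3 to stretch less. The forecaster concluded that breaking this amide bond without much help would govern the barrier. It guessed a value for that barrier and a value for each of the two distances. The forecaster pictured a transition state central between reactant and product.

The distances come before the energies here. On the nitrogen side, the optimised structure has an N1-C3 distance of 1.41 Å at the reactant end of the path and an N1-C3 distance of 2.11 Å at the transition state. The forecast of 1.80 Å for N1-C3 came out 0.31 Å too short. For the carbon-carbon bond, the computed path has a C3-C6 distance of 1.57 Å at the reactant end of the path and a C3-C6 distance of 2.20 Å at the transition state. The forecast of 2.15 Å for C3-C6 came out 0.05 Å too short, which counts as a hit.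

Distances alone leave open how much of each bond remains. The bond orders are of Wiberg's kind, in the IAO basis and the charges are IAO charges, at B3LYP-D3(BJ)/def2-SVP. The bond order of N1-C3 at the transition state, 0.29, and that of C3-C6, 0.28, are about the same. Around the rest of the framework, the saddle point has an N1-C5 bond order of 1.71 at the transition state, a C2-C5 bond order of 1.10 and a C6-C2 bond order of 1.40. The two carbon-oxygen bonds stand at a C3-O10 bond order of 2.35 and a C6-O7 bond order of 2.03.

How far along the path does this place the saddle point? N1-C3 has covered 74% of the way to its product bond order, and C3-C6 has covered 67% of the way to its product bond order. The two breaking bonds have made 71% of their change in bond order on average. The blind forecast that the transition state would be central does not hold: this is a late transition state.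

The charges can be read at both ends of that stretch of the path. The departing carbon carries a charge of 0.38 e on C3 at the reactant end of the path and a charge of 0.21 e on C3 at the transition state. Its nitrogen neighbour carries a charge of -0.17 e on N1 at the reactant end of the path and a charge of -0.26 e on N1 at the transition state. Its carbon neighbour carries a charge of 0.31 e on C6 at the reactant end of the path and a charge of 0.45 e on C6 at the transition state. The path runs in one stage.

The energies remain. Barriers are counted from the reactant at its lowest located minimum; unless something else is named they are given in enthalpy, in the gas phase, at ωB97M-V/def2-TZVP//B3LYP-D3(BJ)/def2-SVP. For the overall step the calculation gives a reaction energy of 18.6 kcal/mol in enthalpy between the separate, relaxed molecules of the two sides at ωB97M-V/def2-TZVP//B3LYP-D3(BJ)/def2-SVP in the gas phase. For the climb to the saddle point, keeping the structures of the saddle point and of the minima on both sides as B3LYP-D3(BJ)/def2-SVP gave them, the barrier in enthalpy above the reactant at its lowest located minimum in the gas phase is 36.1 kcal/mol at B3LYP-D3(BJ)/def2-SVP, 31.5 kcal/mol at B3LYP-D3(BJ)/def2-TZVP, 33.1 kcal/mol at M06-2X/6-311+G(d,p), 37.9 kcal/mol at ωB97X-D/def2-TZVP and 34.1 kcal/mol at ωB97M-V/def2-TZVP. The blind forecast of 38.0 kcal/mol for the barrier in enthalpy above the reactant at its lowest located minimum at ωB97M-V/def2-TZVP//B3LYP-D3(BJ)/def2-SVP in the gas phase came out 3.9 kcal/mol too high.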